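How far along its path does the saddle point lie when a silyl group moves from carbon to oxygen in this ketone, and does the step go with its class?

Let us begin with the groups on the reacting atoms in the step as drawn: `C[C:8](=[O:7])[C@H:6](c1ccncc1)[SiH3:2]>>C/[C:8]([O:7][SiH3:2])=[CH:6]/c1ccncc1`. On the left, C6 carries four things: one hydrogen, the silyl group through Si2, a pyridine ring, and the carbonyl carbon C8. The pyridine ring is joined to C6 through the ring carbon opposite its nitrogen. C8 carries a methyl group besides C6, and it is doubly bonded to the oxygen O7. O7 has C8 as its one neighbour. Si2 carries three hydrogens besides its bond to C6. The reactant is thus a ketone with a silyl group on the carbon next to the carbonyl carbon, and that carbon, which also bears the pyridine ring, is a stereocentre as drawn.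

The step drawn here, read from left to right, is a 1,3-shift of a silyl group from carbon to oxygen.

Now go through the changes one at a time, reading each from the two drawings. Si2-O7 forms, and the silyl group stands on oxygen on the right. Si2-C6 breaks, and C6 carries no silicon on the right. C6-C8 rises to a double bond. C8-O7 drops to a single bond. That makes one bond formed, one broken, and two that stay in place with a changed order. The right-hand structure is a silyl enol ether: O7 joins C8 to Si2, and C8 and C6 are the two carbons of the double bond. Count the neighbours as a check. C6 goes from four neighbours to three, O7 from one to two, and C8 has three on both sides. C8 keeps its methyl group, C6 keeps its hydrogen and its pyridine ring, and Si2 keeps its three hydrogens. The silyl group is the one group that changes its place.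

A bond's progress is the share made of its change in Wiberg bond order from end to end of the path; the energies, electronic, in the gas phase, at B3LYP-D3(BJ)/def2-SVP, count from the minimum at the reactant end of the path.

The barrier comes to 30.6 kcal/mol, the reaction energy to -9.1 kcal/mol.

The saddle point in numbers: Si2-O7 1.95 Å (bond order 0.42) and Si2-C6 2.30 Å (bond order 0.37).

At the saddle point the two forming and breaking bonds have come 55% of their way on the mean; its class, 136 steps computed alike, has a median of 54%, with eight of ten from 52% to 55%: this step lies at the upper edge of that span, within a point of its end.

Cut in two at their median reaction energy, -7.9 kcal/mol, these steps stand so: the more downhill half has its saddle points at a median of 53%, the other half at 54%: within a point of each other: in this class the two halves do not part; this step is of the more downhill half.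

Three classes computed alike, in the order of their median reaction energies, each with that median and with the median of how far the bonds have come at its saddle points: a 1,3-dipolar cycloaddition of an azimine to an alkyne, 359 steps: -50.3 kcal/mol, 30%; a concerted [3,3] rearrangement of an O-allylic thiono compound to the S-allylic thiolo compound, 38 steps: -10.3 kcal/mol, 43%; this step's class, 136 steps: -7.9 kcal/mol, 54%.

On a next step of this step's class allow for 2 points to either side of the class's median: eight of ten or more of its steps lie within that.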